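Which bonds have to change in `CC[C:1](C)=[N+:6]=[N-:7].FC(F)(F)OC[C:9]#[CH:5]>>CC[C@:1]1(C)[N:6]=[N:7][CH:5]=[C:9]1COC(F)(F)F`? C1-C9 forms and N7-C5 forms, and these two new bonds close the five-membered ring of the product, which holds C1, N6, N7, C5 and C9. C1-N6 drops to a single bond. C9-C5 starts as a triple bond and ends as a double bond inside that ring. No bond is drawn as breaking.

The step drawn here, read from left to right, is a 1,3-dipolar cycloaddition of a diazo compound to an alkyne.

A sceptic wants to know what the phrase "the barrier of this step" refers to. There is one saddle point between these molecules. How many numbers can honestly be quoted for its height? In which kind of energy is each one counted, and from which zero? Before any value can mean anything, its terms have to be fixed. Energies are given in electronic energy at ωB97M-V/def2-TZVP//B3LYP-D3(BJ)/def2-SVP in the gas phase and a barrier is counted from the separated molecules, unless something else is named.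

On those terms the saddle point stands at a 9.6 kcal/mol barrier at ωB97M-V/def2-TZVP//B3LYP-D3(BJ)/def2-SVP in the gas phase, in electronic energy, above the separated molecules. The bare electronic energy opens the list, and each further kind of energy has to be asked for in turn. With zero-point energy in the count, the calculation arrives at a 10.7 kcal/mol barrier at ωB97M-V/def2-TZVP//B3LYP-D3(BJ)/def2-SVP in the gas phase, in electronic energy with zero-point energy, above the separated molecules. Enthalpy comes next, and for it the step shows a 10.1 kcal/mol barrier at ωB97M-V/def2-TZVP//B3LYP-D3(BJ)/def2-SVP in the gas phase, in enthalpy, above the separated molecules. What of free energy? Here the saddle point carries a 24.1 kcal/mol barrier at ωB97M-V/def2-TZVP//B3LYP-D3(BJ)/def2-SVP in the gas phase, in free energy (harmonic, 1 atm), above the separated molecules. The low modes can be treated in another way, and that treatment yields a 24.7 kcal/mol barrier at ωB97M-V/def2-TZVP//B3LYP-D3(BJ)/def2-SVP in the gas phase, in free energy (low modes after Grimme, 1 atm), above the separated molecules.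

One choice remains open. The standard state is the reference concentration or pressure at which each species enters a free energy. With that reference switched, the step has a 22.2 kcal/mol barrier at ωB97M-V/def2-TZVP//B3LYP-D3(BJ)/def2-SVP in the gas phase, in free energy (harmonic, 1 M), above the separated molecules. The same reference with the other treatment of the low modes brings a 22.8 kcal/mol barrier at ωB97M-V/def2-TZVP//B3LYP-D3(BJ)/def2-SVP in the gas phase, in free energy (low modes after Grimme, 1 M), above the separated molecules.

Every one of these counts from the separated molecules. Is that the right zero? The path also has a minimum at its reactant end, where the two molecules sit as a complex. Counted from there, the saddle point stands at a 14.5 kcal/mol barrier at ωB97M-V/def2-TZVP//B3LYP-D3(BJ)/def2-SVP in the gas phase, in electronic energy, above the complex of the two partners. Free energy from the same complex comes to a 17.1 kcal/mol barrier at ωB97M-V/def2-TZVP//B3LYP-D3(BJ)/def2-SVP in the gas phase, in free energy (harmonic, 1 atm), above the complex of the two partners. How far apart do the two zeros lie at the geometry level? Counted from the complex of the two partners the barrier in electronic energy at B3LYP-D3(BJ)/def2-SVP in the gas phase is 7.6 kcal/mol higher than counted from the separated molecules. The depth of the complex is no sharp number here: in a double-zeta basis close partners borrow each other's basis functions, and that lowers both the complex and the transition state by a few kcal/mol against the separated molecules.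

Where does the step lead? It leads to `CC[C@:1]1(C)[N:6]=[N:7][CH:5]=[C:9]1COC(F)(F)F`, with C1 now a ring carbon that bears the methyl and ethyl groups. The path shows a -52.5 kcal/mol reaction energy at B3LYP-D3(BJ)/def2-SVP in the gas phase, in electronic energy, between the minima at the two ends of the path. The step shows a -58.0 kcal/mol reaction energy at ωB97M-V/def2-TZVP//B3LYP-D3(BJ)/def2-SVP in the gas phase, in electronic energy, between the minima at the two ends of the path.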